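Look at what sits on the reacting atoms in `C[C:1](F)=[C:4]=O.C1C[CH:6]=[CH:2]1>>C[C@@:1]1(F)[C:4](=O)[C@@H:2]2CC[C@H:6]12`. As drawn, from left to right, this step is a [2+2] cycloaddition of a ketene with an alkene to a cyclobutanone. The ketene, `C[C:1](F)=[C:4]=O`, has a methyl group and a fluorine on C1, and C4 stands between C1 and the oxygen, with a double bond to each. The alkene is cyclobutene, `[CH:6]1=[CH:2]CC1`, with one hydrogen on each of C2 and C6, and each of these two carbons is bonded to a methylene of the ring. Two bonds form: C1-C6 and C4-C2. C1-C4 drops to a single bond, and so does C2-C6. In the product, `C[C@@:1]1(F)[C:4](=O)[C@@H:2]2CC[C@@H:6]21`, C1 carries the methyl group, the fluorine, C4 and C6, and no hydrogen. The four-membered ring of C1, C4, C2 and C6 shares C2-C6 with the ring of the alkene. A solvent model enters by single points alone, on the geometries optimised in the gas phase; barriers are told in electronic energy, at B3LYP-D3(BJ)/def2-SVP; a barrier is counted from the separated molecules. This step's barrier stands at 8.0 kcal/mol in the gas phase and at 6.6 kcal/mol in a conductor-like polarizable continuum model of toluene; that makes a shift of -1.4 kcal/mol. Looking at all 79 counted steps of this class, the shift of the barrier has -1.7 kcal/mol as its median and -3.1 kcal/mol to -0.9 kcal/mol as the span of eight in ten; this step, itself counted, lies within that span. Should a further step of the class come up, take 1.7 kcal/mol off its barrier in the gas phase to estimate the one in the conductor-like model of toluene; the margin on that is 1.4 kcal/mol, the farthest that the span runs from its median; what the margin covers is the shift's spread among the counted steps, not a model's error; more than half of the median shift is margin here (1.4 kcal/mol of 1.7 kcal/mol): the direction carries to a further step, the size much less so. With this step's own numbers the rule reads 8.0 kcal/mol less 1.7 kcal/mol, or 6.3 kcal/mol, beside 6.6 kcal/mol computed in the conductor-like model of toluene, a distance of 0.3 kcal/mol, inside the margin; the barrier in the gas phase, left as it is, lies 1.4 kcal/mol from the value computed in the conductor-like model of toluene.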